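Let us take this one slowly, starting from the drawing. The reactant is `NC(=O)[C@H:2]1[N+:3]([CH2-:8])=[N:4][CH2:5][CH2:9]1`, a five-membered ring. Look at what sits on the ring atoms. C2 carries a primary amide group and a hydrogen, and it is bonded to N3 on one side and to the methylene C9 on the other. N3 bears the formal positive charge and, outside the ring, the methylene C8, which bears the formal negative charge. N3 is drawn with a double bond to N4, N4 is bonded to the methylene C5, and C5 is bonded to C9, which closes the ring.

Now the products: `[N:4]([N:3]=[CH2:8])=[CH2:5]` and `NC(=O)[CH:2]=[CH2:9]`. What has to happen to get there? The ring comes apart at two places. C2-N3 breaks, and C9-C5 breaks. What remains of the ring is then drawn anew. C2-C9 rises to a double bond, and you have the alkene that carries the amide. C5-N4 rises to a double bond, N3-N4 drops to a single bond, and C8-N3 rises to a double bond, which gives the chain of two nitrogens with a methylene at each end.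

So here are the open questions. Do the two ring bonds break one after the other, or as a pair? Where on the path does the transition state lie? And how high is the barrier?

Two conventions, and then we walk. For the bonds, bond orders are Wiberg bond orders in the IAO basis and charges are IAO charges. For the energies, what follows is electronic energy at B3LYP-D3(BJ)/def2-SVP in the gas phase wherever nothing else is named, with each barrier counted from the minimum at the reactant end of the path.

Start on the reactant side and keep your eye on the two ring bonds, their lengths and their bond orders. In the calculation, 26% into the stretch of the path in which the bonds change, the electronic energy at B3LYP-D3(BJ)/def2-SVP in the gas phase stands at 21.5 kcal/mol above the minimum at the reactant end of the path; C2-N3 is 2.00 Å long (bond order 0.54), C9-C5 is 1.63 Å long (0.89). Set the two bonds of that point side by side for yourself.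

Which of them goes ahead, then? The computed path settles it: along the path C9-C5 lags behind C2-N3.

Where is the top? According to the calculation, the transition state comes at 52% of the stretch of the path in which the bonds change. How high is it? The path's own top corresponds to a barrier of 32.5 kcal/mol in electronic energy above the minimum at the reactant end of the path at B3LYP-D3(BJ)/def2-SVP in the gas phase. Energies on the same geometries with the second method yield a barrier of 39.0 kcal/mol in electronic energy above the minimum at the reactant end of the path at ωB97M-V/def2-TZVP//B3LYP-D3(BJ)/def2-SVP in the gas phase.

Now step over to the product side. What is there to look at? Again the same two distances, which now separate the two fragments, and what is left of the bond orders across them. At that stage, 76% into the stretch of the path in which the bonds change, the electronic energy at B3LYP-D3(BJ)/def2-SVP in the gas phase stands at 26.8 kcal/mol above the minimum at the reactant end of the path; C2-N3 is 2.41 Å long (bond order 0.10), C9-C5 is 2.45 Å long (0.15).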